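`C[C:10](=[O:1])[CH:9]=[C:8]=[O:4].COC[C:6]#[CH:3]>>COC[c:6]1[c:8](=[O:4])[cH:9][c:10](C)[o:1][cH:3]1`

`C[C:10](=[O:1])[CH:9]=[C:8]=[O:4].Brc1ccc([C:6]#[CH:3])cc1>>C[c:10]1[o:1][cH:3][c:6](-c2ccc(Br)cc2)[c:8](=[O:4])[cH:9]1`

Read from left to right, both reactions drawn here are of one class: each is a [4+2] cycloaddition of an alpha-oxoketene with an alkyne to a 4H-pyran-4-one.

Single change between the two: the group on C6 of the alkyne. In the methoxymethyl member C6 carries a methylene whose oxygen bears a methyl; in the 4-bromophenyl member C6 carries a benzene ring with bromine para to the alkyne. The oxoketene partner is shared. In it, C10 holds a methyl and the carbonyl oxygen O1 and is bonded to C9, a carbon with one hydrogen. C9 is double-bonded to C8, and C8 is double-bonded to O4. That makes O1, C10, C9 and C8 the four-atom unit. The alkyne is terminal: C3 holds a hydrogen, and C3-C6 is the triple bond, the two-atom unit.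

Two bonds form in each member: O1-C3 and C8-C6. No bond breaks as drawn. O1-C10 drops to a single bond, C9-C8 drops to a single bond, C10-C9 rises to a double bond, and C3-C6 ends up as a double bond. Note for later: the varied group stands right on a reacting atom. C6 is one end of the new C8-C6 bond.

Each product is a six-membered ring holding one oxygen. Going round: O1, C3, C6, C8, C9, C10, back to O1. O4 stays on C8 as a ketone oxygen, the methyl stays on C10, and the varied group stays on C6, next to that carbonyl carbon.

Gaps of 1.0 kcal/mol or less are left uncalled; for either member a barrier is the height above the separated molecules; the geometries come from B3LYP-D3(BJ)/def2-SVP for both levels; the numbers compared are electronic energies in the gas phase. The methoxymethyl member comes to a barrier of 23.8 kcal/mol at M06-2X/def2-TZVP, the 4-bromophenyl member to one of 26.5 kcal/mol, a gap of 2.7 kcal/mol with the methoxymethyl member as the lower. At ωB97M-V/def2-TZVP one finds a barrier of 22.8 kcal/mol for the methoxymethyl member and of 25.0 kcal/mol for the 4-bromophenyl member; the methoxymethyl member's is the lower by 2.2 kcal/mol. Between M06-2X/def2-TZVP and ωB97M-V/def2-TZVP the two barriers move by -1.0 kcal/mol (the methoxymethyl member) and -1.5 kcal/mol (the 4-bromophenyl member); the gap between the two, counted as the 4-bromophenyl member's barrier less the methoxymethyl member's, changes from +2.7 kcal/mol to +2.2 kcal/mol, by 0.5 kcal/mol. Taking the counted pairs of the class together, 333 pairs of 229 reactions, the median size of a barrier's move is 0.9 kcal/mol, that of a gap's move 0.3 kcal/mol; 0.5 kcal/mol or less holds for eight of ten gaps; the order that is called at M06-2X/def2-TZVP, in 231 pairs, stands at ωB97M-V/def2-TZVP in 212, is turned round in none and is too close to call in 19; the count holds this pair too. Should a further pair of this class come up, the gap at M06-2X/def2-TZVP carries over to ωB97M-V/def2-TZVP as it is, within 0.5 kcal/mol in eight cases of ten; the barriers themselves move at least twice as far: 0.9 kcal/mol in the median against 0.3 kcal/mol; what is counted is how the change of level carries through a pair, not the error of either level. Worked on this pair: a move of 0.5 kcal/mol, within the 0.5 kcal/mol that eight of ten keep; the order of the two holds, with the methoxymethyl member the lower at M06-2X/def2-TZVP as at ωB97M-V/def2-TZVP.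

How often such an estimate holds was counted on some computed cases of the class; for further cases it may hold less often.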